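`CC[C:6](=[O:3])/[C:8](c1ccncc1)=[C:2](/C)[O:5][SiH3:1]`

Start with C8, which carries a pyridine ring, joined through the ring carbon opposite the nitrogen. On one side of C8 stands C6, the carbonyl carbon of a ketone, with O3 as its oxygen and an ethyl group as its other substituent. On the other side stands C2, joined to C8 by a double bond, and C2 carries a methyl group and O5. O5 in turn holds Si1, the silicon of a silyl group with three hydrogens on it. To a synthetic chemist that is a silyl enol ether and a ketone sharing one carbon, C8. The full step is drawn as `CC[C:6](=[O:3])/[C:8](c1ccncc1)=[C:2](/C)[O:5][SiH3:1]>>CC/[C:6]([O:3][SiH3:1])=[C:8](\c1ccncc1)[C:2](C)=[O:5]`.

Read across the arrow, and the silicon has changed oxygens. Walk along the chain from O5 to O3 and you pass three carbons, C2, C8 and C6, so both oxygens belong to one molecule and the transfer stays within it. O3-Si1 forms and O5-Si1 breaks. At one end of the chain, C2-O5 rises to a double bond and C8-C2 drops to a single bond. At the other end, C6-C8 rises to a double bond and O3-C6 drops to a single bond. The product is again a silyl enol ether and a ketone sharing C8, with the two roles swapped: the ketone carbon now carries the methyl group, and the enol ether carbon carries the ethyl group. The pyridine ring, the ethyl group and the methyl group stay in their places on both sides of the arrow.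

How high is the barrier for this transfer? Energies are electronic, at B3LYP-D3(BJ)/def2-SVP; the barrier is counted from the minimum at the reactant end of the path; each number in a solvent rests on single points at the gas-phase geometries and is set against the gas phase; 0.5 kcal/mol or less counts as about the same. The calculation gives this silyl transfer a barrier of 3.9 kcal/mol in the gas phase. For acetonitrile, the conductor-like model lowers the barrier by 1.3 kcal/mol; SMD lowers it by 1.5 kcal/mol. For toluene, the conductor-like model lowers the barrier by 0.7 kcal/mol; SMD lowers it by 0.6 kcal/mol. Of the two solvents in the conductor-like model, acetonitrile gives the lower barrier, by 0.6 kcal/mol. By charge is meant the IAO charge. The labelled atoms are Si1 of the silyl group, the oxygens O3 and O5, and the chain carbons C6, C8 and C2; at them O3-Si1 forms, O5-Si1 breaks, C6-C8 and C2-O5 rise to double bonds, and O3-C6 and C8-C2 drop to single bonds. Signs aside, the labelled atoms bear about as much charge at the transition state as at the reactant end of the path. Of every 100 steps computed alike whose labelled atoms bear about as much charge, signs aside, at the transition state, acetonitrile in the conductor-like model lowers the barrier in 46, leaves it about the same in 36 and raises it in 18: this step is one of the 46 with the lower barrier; in SMD acetonitrile lowers this step's barrier.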